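`C=C/C=C/[c:6]1o[cH:4][cH:8][cH:1]1.C=C[CH:3]=[O:5]`

On C6 of the furan ring in `C=C/C=C/[c:6]1o[cH:4][cH:8][cH:1]1` sits a butadienyl chain, whose double bond next to the ring is drawn trans. C4, C8 and C1 each carry one hydrogen and no other group. The unlabelled ring oxygen joins C6 to C4, and the carbon path C6, C1, C8, C4 runs round the rest of the ring. The two ends of that path differ as drawn: C6 bears the chain and C4 bears a hydrogen. The second molecule, `C=C[CH:3]=[O:5]`, is propenal. C3 is its aldehyde carbon, with one hydrogen and a vinyl group, and O5 is the aldehyde oxygen.

Two bonds form in this step: C6-C3 joins the chain-bearing ring carbon to the aldehyde carbon, and C4-O5 joins the other end of the carbon path to the aldehyde oxygen. C3-O5 drops to a single bond. C6-C1 and C8-C4 each drop to a single bond, and C1-C8 rises to a double bond. At the transition state the reacting atoms C6, C3, O5, C4, C8 and C1 form a ring of six atoms, and its shape is exo.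

The product, `C=C/C=C/[C@:6]12O[C@H:4]([CH:8]=[CH:1]1)[O:5][C@H:3]2C=C`, is a bicycle with C6 and C4 as bridgeheads. Three bridges connect them: the former furan oxygen, the alkene carbons C1 and C8, and the pair C3 and O5. The butadienyl chain stays on C6, which now has no hydrogen and is bonded to the bridge oxygen, C1 and C3. The vinyl group stays on C3, which keeps its hydrogen and is bonded to O5 and C6. C4 keeps its hydrogen and carries two oxygens, the bridge oxygen and O5, so it is an acetal carbon.

A card of this reaction's class is counted over 36 reactions that we have computed ourselves, each with a path that joins its two ends; each is, as drawn, a hetero-Diels-Alder reaction of a diene with a heterodienophile; all of them are computed here along the path that takes the exo approach, and pair butadiene or a 1-substituted open-chain diene with an aliphatic aldehyde, though in this reaction the open-chain diene is a spectator and the diene that reacts is the furan ring. The level is ωB97M-V/def2-TZVP//B3LYP-D3(BJ)/def2-SVP in the gas phase, the energies are electronic, and a barrier counts from the separated molecules. From 21.1 kcal/mol to 30.8 kcal/mol run the middle eight tenths of the card's barriers; the median of all is 27.4 kcal/mol. Tried on its own members, each left out in turn, the median of the others misses the calculated barrier by 2.8 kcal/mol on the mean; 50% of these estimates lie within two kcal/mol. This reaction's own estimate, made without it, is 27.4 kcal/mol. The barrier from the calculation itself is 29.8 kcal/mol. That lies inside the span of the card's middle eight tenths. The estimate came out 2.4 kcal/mol too low, a miss about as large as the card's mean error of 2.8 kcal/mol. At the saddle point, C6-C3: between 2.00 Å and 2.19 Å in eight of ten of the card's reactions, 2.08 Å by the card's estimate, 2.17 Å in the calculation; C4-O5: between 1.87 Å and 2.05 Å in eight of ten of the card's reactions, 1.99 Å by the card's estimate, 1.60 Å in the calculation. Judged by how far the bond changes have come, the transition state is late.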